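`[CH3:1][OH:5].FC(F)[C:8](C1CCCC1)=[O:9]>>[CH2:1]=[O:5].FC(F)[C@@H:8](C1CCCC1)[OH:9]`

`[CH3:1][OH:5].FC(F)[C:8](C1CCC1)=[O:9]>>[CH2:1]=[O:5].FC(F)[C@H:8](C1CCC1)[OH:9]`

The pair shown is made of two reactions of a single class: from left to right as drawn, an uncatalysed transfer of two hydrogens from an alcohol to a carbonyl group each time.

Both the cyclopentyl member and the cyclobutyl member hold the same alcohol on the left-hand side, with O5 and H1 on C1 and H5 on O5, and the same carbonyl compound on the right-hand side, built from C1 and O5. The other molecule on the left-hand side is in each case a ketone: its carbonyl carbon C8, double-bonded to O9, carries a difluoromethyl group and a saturated carbon ring. The other molecule on the right-hand side is in each case a secondary alcohol, in which C8 holds the former H1 and O9 holds the former H5. In both reactions, then, the right-hand side has two new bonds, H1-C8 and H5-O9, and has lost two, H1-C1 and O5-H5. Between the same two sides, C1-O5 rises to a double bond and C8-O9 drops to a single bond. The one group that is changed is the carbon ring: the cyclopentyl member has five ring atoms, the cyclobutyl member four. On both sides of each reaction this ring sits on C8, directly on an atom whose bonds change.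

Which member has the lower, that is the more negative, reaction energy is said only for differences above 1.0 kcal/mol; the reaction energies compared are electronic ones, from the single level B3LYP-D3(BJ)/def2-SVP; a reaction energy is, for both members, the difference between the separate, relaxed molecules of the two sides, left-hand side subtracted from right-hand side; reactants and products keep their gas-phase structures, and the solvent model is applied to these in a single-point calculation.

The cyclopentyl member's reaction energy in the gas phase amounts to 2.6 kcal/mol, the cyclobutyl member's to 1.4 kcal/mol: the cyclobutyl member is lower in reaction energy by 1.2 kcal/mol.

The reaction energies in a conductor-like polarizable continuum model of acetonitrile are 2.2 kcal/mol (the cyclopentyl member) and 1.9 kcal/mol (the cyclobutyl member), 0.3 kcal/mol from each other: no lower member is named.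

The cyclobutyl member's reaction energy less the cyclopentyl member's equals the energy of an exchange on paper, in which the cyclobutyl member's reaction runs forwards and the cyclopentyl member's backwards.

The shifts from the gas phase to the conductor-like model of acetonitrile are -0.4 kcal/mol (the cyclopentyl member) and +0.5 kcal/mol (the cyclobutyl member); with its sign, the difference is -1.2 kcal/mol before and -0.3 kcal/mol after the change, 0.9 kcal/mol apart.

For this class the count runs over 242 pairs, which draw on 215 reactions: by size, reaction energies shift by 0.8 kcal/mol in the median and differences change by 0.5 kcal/mol; eight in ten differences change by no more than 1.1 kcal/mol; ranking is possible in the gas phase for 153 pairs: in the conductor-like model of acetonitrile the ranking comes out the same in 143, opposite in none, too close to call in 10; this pair is part of that count.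

Given a further pair from this class, no correction is applied: the difference in the gas phase is taken over in the conductor-like model of acetonitrile, and eight times out of ten that misses by 1.1 kcal/mol or less; in 143 of the 153 ranked pairs the lower member stays the same; single reaction energies are shifted more, but less than twice as much: 0.8 kcal/mol against 0.5 kcal/mol in the median; whether the continuum model is right in itself, these counts do not say.

This pair: a change of 0.9 kcal/mol in the difference, within the 1.1 kcal/mol that covers eight pairs in ten; and a ranking is possible in the gas phase (the cyclobutyl member lower) but not in the conductor-like model of acetonitrile.

How often such an estimate holds was counted on some computed cases of the class; for further cases it may hold less often.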